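The one bond to be made in `C=C([C:8](C)=[C:2]=[CH2:4])[N:3](C)C>>C=C1[C-:8](C)[C:2](=[CH2:4])[N+:3]1(C)C` is N3-C2, and no bond breaks. C2-C8 drops to a single bond, while C2-C4 is drawn as a double bond on both sides. In the reactant, C2 is the central carbon of the allene, flanked by C8 and by the terminal methylene carbon C4. C8 carries a methyl group and one further carbon, which in turn holds a second methylene group and the dimethylamino nitrogen N3. N3 starts as a neutral nitrogen with three carbon neighbours. The product as drawn contains a four-membered ring. Its members are N3, C2, C8 and the carbon that bears the second methylene group. Two methylene groups stand outside the ring, one on C2 and one on that carbon. N3 now has four carbon neighbours, two methyl groups and two ring carbons, and bears a formal positive charge. C8 keeps its methyl group and bears a formal negative charge, so the neutral product carries separated charges on two atoms that stand across the ring from each other.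

Bond orders are Wiberg bond orders in the IAO basis and charges are IAO charges. How far has N3-C2 come at the transition state, and where on the path does that state lie? How high is the barrier to this ring closure? Barriers are counted from the minimum at the reactant end of the path; unless something else is named they are given in electronic energy, in the gas phase, at B3LYP-D3(BJ)/def2-SVP.

The distance to watch is the one between N3 and C2, the two atoms of the new bond. At 3% of the stretch of the path in which the bonds change the electronic energy at B3LYP-D3(BJ)/def2-SVP in the gas phase is 16.0 kcal/mol above the minimum at the reactant end of the path, with N3-C2 at 2.32 Å (bond order 0.06). The next thing to look at is the shape of the energy profile. The path has a single stage. The saddle point is the place to ask about next. The transition state lies at 65% of the stretch of the path in which the bonds change, and judged by how far the bond changes have come, the transition state is central. The climb to it comes out as a barrier of 32.4 kcal/mol in electronic energy above the minimum at the reactant end of the path at B3LYP-D3(BJ)/def2-SVP in the gas phase. Beside it stands a barrier of 34.4 kcal/mol in electronic energy above the minimum at the reactant end of the path at ωB97M-V/def2-TZVP//B3LYP-D3(BJ)/def2-SVP in the gas phase. Where on the path does the new bond reach the midpoint of its change? N3-C2 is half changed at 58% of the stretch of the path in which the bonds change. The atoms to look at in the saddle-point structure are again N3 and C2. At 65% of the stretch of the path in which the bonds change the electronic energy at B3LYP-D3(BJ)/def2-SVP in the gas phase is 32.4 kcal/mol above the minimum at the reactant end of the path, with N3-C2 at 1.84 Å (bond order 0.52). The point at 65% of that stretch is not the path's end: its energy stands 9.2 kcal/mol above the minimum at the product end of the path. The calculation gives a 23.2 kcal/mol reaction energy in electronic energy between the minima at the two ends of the path at B3LYP-D3(BJ)/def2-SVP in the gas phase.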